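Picture what the forecaster had on the desk: the drawn structures, the list of bonds that change, and the method to be used. What was missing? Every number of the calculation. You can follow the same drawings yourself. Here is the reaction with its labels: `C[N-:5][N+:3]#[C:2]C(F)(F)F.O=[N+]([O-])[CH:6]=[CH2:1]>>C[N:5]1[N:3]=[C:2](C(F)(F)F)[CH2:1][C@@H:6]1[N+](=O)[O-]`. To fix the names, partner A is `C[N-:5][N+:3]#[C:2]C(F)(F)F`, which bears C2, N3 and N5, and partner B is `[CH2:1]=[CH:6][N+](=O)[O-]`, which bears C1 and C6. In partner A, C2 carries the trifluoromethyl group and N5 carries a methyl group, with N3 between them. In partner B, C6 carries the nitro group and C1 is the methylene end. C2-C1 forms and N5-C6 forms, so a ring closes, and the reacting atoms make a ring of five at the saddle point.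

How did the forecaster get from there to a barrier? The forecaster reasoned that the filled orbital of partner A and the empty orbital of partner B would carry the main interaction. It reasoned that the empty orbital would have its largest lobe on C1, and that the filled one would be largest on C2. The forecaster thought that the trifluoromethyl group would drain electron density from C2 and so weaken this pairing. A barrier above that of an aryl or alkyl analogue was therefore expected, though the forecaster judged that the reactive dipole and the nitro group would keep it moderate. On geometry, the forecaster expected C2-C1 to be the shorter of the two contacts. The forecaster pictured a dipole still close to linear and a ring only starting to pucker, so the transition state should be early.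

Now turn to the optimised saddle point, and take the carbon-carbon contact as your starting question. How long is it? The optimised structure has C2-C1 measuring 2.27 Å at the transition state. On that distance, the forecast of 2.20 Å for C2-C1 was 0.07 Å too short, which counts as a hit. And the contact from nitrogen to the nitro-bearing carbon? There you find N5-C6 measuring 2.64 Å. The forecast of 2.52 Å for N5-C6 was 0.12 Å too short, which counts as a hit.

Lengths are one yardstick, and bond orders are another. A word on definitions before you use them: the charges are IAO charges and the bond orders are of Wiberg's kind, in the IAO basis, at B3LYP-D3(BJ)/def2-SVP. On this scale C2-C1 has covered 24% of the way to its product bond order at the transition state, and N5-C6 has covered 12% of the way to its product bond order. Averaged over the pair, the two forming bonds have made 18% of their change in bond order on average. Where does that place the saddle point along the path? As to its position, the blind forecast that the transition state would be early holds: the transition state is early.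

That leaves the height of the climb. You need a convention before any energy means something, and it is this: barriers are counted from the complex of the two partners; unless something else is named they are given in electronic energy, in the gas phase, at ωB97M-V/def2-TZVP//B3LYP-D3(BJ)/def2-SVP. From that starting point the calculation finds a 5.9 kcal/mol barrier in electronic energy above the complex of the two partners at ωB97M-V/def2-TZVP//B3LYP-D3(BJ)/def2-SVP in the gas phase. Set against this figure, the blind forecast of 12.0 kcal/mol for the barrier in electronic energy above the complex of the two partners at ωB97M-V/def2-TZVP//B3LYP-D3(BJ)/def2-SVP in the gas phase was 6.1 kcal/mol too high.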